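`CC/[C:1]([CH3:3])=[CH:7]/[CH:5]=[O:2]>>CC[C:1](=[CH2:3])/[CH:7]=[CH:5]\[OH:2]`

`COc1ccc(/[C:1]([CH3:3])=[CH:7]/[CH:5]=[O:2])cc1>>COc1ccc([C:1](=[CH2:3])/[CH:7]=[CH:5]\[OH:2])cc1`

Read from left to right, both reactions drawn here are of one class: each is a [1,5] sigmatropic shift of hydrogen from a methyl group, cis to the carbonyl group, to the oxygen of an enone or enal, giving a dienol.

One swap separates the two: C1 carries an ethyl group in the ethyl member and a 4-methoxyphenyl group in the 4-methoxyphenyl member. Everything else in the reactants is shared. Each reactant is an unsaturated aldehyde: C5 is the aldehyde carbon, double-bonded to O2 and joined to C7, and C7 is double-bonded to C1. C1 also holds the methyl carbon C3, which bears the migrating hydrogen H3. Chain to keep in view: C3, C1, C7, C5, O2. The ethyl group is a two-carbon chain. The 4-methoxyphenyl group is a six-membered benzene ring with a methoxy group opposite its point of attachment.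

Bonds, the same for both members: H3-C3 breaks and H3-O2 forms. C3-C1 rises to a double bond, and C7-C5 rises to a double bond. C1-C7 drops to a single bond, and C5-O2 drops to a single bond.

Where the changed group sits: directly on C1, an atom inside the chain, and next to C3, the carbon that gives up H3. C1 itself neither gains nor loses a neighbouring atom. Products: dienols with C3 as a terminal methylene, a hydroxyl group on C5, and the ethyl or 4-methoxyphenyl group still on C1.

Gaps of 1.0 kcal/mol or less are left uncalled; one set of geometries, from the gas phase, serves both media; electronic energy and the level B3LYP-D3(BJ)/def2-SVP apply to every barrier here; the zero of both barriers is the reactant at its lowest located minimum. For the ethyl member the barrier in the gas phase is 27.8 kcal/mol, for the 4-methoxyphenyl member it is 26.2 kcal/mol; the gap is 1.6 kcal/mol, and the lower barrier is the 4-methoxyphenyl member's. In a conductor-like polarizable continuum model of acetonitrile the calculation gives 28.9 kcal/mol for the ethyl member and 27.4 kcal/mol for the 4-methoxyphenyl member, a gap of 1.5 kcal/mol with the 4-methoxyphenyl member as the lower. The change from the gas phase to the conductor-like model of acetonitrile moves the ethyl member's barrier by +1.1 kcal/mol and the 4-methoxyphenyl member's by +1.2 kcal/mol; the gap between the two, counted as the 4-methoxyphenyl member's barrier less the ethyl member's, changes from -1.6 kcal/mol to -1.5 kcal/mol, by 0.1 kcal/mol. Taking the counted pairs of the class together, 75 pairs of 67 reactions, a single barrier moves by a median of 1.1 kcal/mol, the gap of a pair by a median of 0.1 kcal/mol, signs left aside; eight of ten gaps stay within 0.3 kcal/mol; where the gap is called in the gas phase, in 28 pairs, the order holds in the conductor-like model of acetonitrile in 23, turns in none and is too close to call in 5; this pair is among those counted. For a further pair of this class, the gap in the conductor-like model of acetonitrile is estimated as the gap in the gas phase, plus or minus 0.3 kcal/mol in eight cases of ten; against a gap's 0.1 kcal/mol, a barrier's own median move is 1.1 kcal/mol: twice as much or more; these numbers leave aside how near the continuum model comes to the truth. With 0.1 kcal/mol, the move of this pair's gap lies within the allowance of 0.3 kcal/mol; and the order stands: the lower barrier is the 4-methoxyphenyl member's in the gas phase and in the conductor-like model of acetonitrile.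

How often such an estimate holds was counted on some computed cases of the class; for further cases it may hold less often.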